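Faced with `COC[C@@H:4](C)[c:9]1[n:3][o:6][c:5](=O)[o:7]1>>COC[C@@H:4](C)[N:3]=[C:9]=[O:7].O=[C:5]=[O:6]`, the forecaster thought that the ring would fall apart with several bonds reorganising in a single transition state.

The step drawn here, read from left to right, is a loss of carbon dioxide from a dioxazolone to an isocyanate (the Lossen type).

Before going further, read the drawing for yourself. On the left you have a five-membered ring. Its atoms run C9, N3, O6, C5, O7 and back to C9. C5 carries a carbonyl oxygen, and C4 hangs on C9 with a methyl group and a methoxymethyl arm. On the right, C4 stands on N3, O7 stays on C9, and C5 leaves with O6 and its carbonyl oxygen as carbon dioxide. Which bonds change, then? C4-N3 forms, while C4-C9, N3-O6 and C5-O7 break.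

What would you guess from that alone? The forecaster pictured C4 bridging C9 and N3 at the saddle point, and it expected the new C4-N3 bond to be long there. For C5-O7 it expected a stretch beyond a normal single bond that would stop short of a complete break. The forecaster reasoned that bond breaking would be advanced and bond making partial in a strongly exothermic step, and it concluded that the transition state should sit around the middle of the path. The forecaster expected a large driving force, and it reasoned that the reorganising bonds and the bridging carbon would still demand a real climb.

Now turn to the calculation. What kind of saddle point do you get? The optimised structure has a single imaginary frequency of 412i cm-1. Take the new bond: the calculation places C4-N3 at 1.45 Å at the product end of the path and C4-N3 at 2.23 Å at the transition state. The forecast of 2.05 Å for C4-N3 is 0.18 Å shorter than the calculated value.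

Now look at the bond between C5 and O7, where you find C5-O7 at 1.39 Å at the reactant end of the path and C5-O7 at 2.15 Å at the transition state. The forecast of 1.85 Å for C5-O7 is 0.30 Å shorter than the calculated value.

Two bonds remain. For the nitrogen-oxygen bond you read N3-O6 at 1.41 Å at the reactant end of the path and N3-O6 at 1.94 Å at the transition state. For the bond that holds C4 to the ring you read C4-C9 at 1.49 Å at the reactant end of the path and C4-C9 at 1.57 Å at the transition state.

How far has each bond come at the saddle point? You need one convention for that: the charges are IAO charges and the bond orders are of Wiberg's kind, in the IAO basis, at B3LYP-D3(BJ)/def2-SVP. The structure shows a C4-N3 bond order of 0.14 at the transition state and a C4-C9 bond order of 0.80, beside an N3-O6 bond order of 0.35 and a C5-O7 bond order of 0.19. C4-N3 stands at 13% of its change in bond order, and C4-C9 stands at 20% of its change in bond order. N3-O6 stands at 65% of its change in bond order, and C5-O7 stands at 81% of its change in bond order.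

What does the motion across the saddle point look like? N3-O6 makes up 45% of the stretching of the four forming and breaking bonds in the imaginary mode, and C5-O7 makes up 40% of the stretching of the four forming and breaking bonds in the imaginary mode.

Put the four bonds on one scale. The four forming and breaking bonds have made 45% of their change in bond order on average at the transition state. The blind forecast that the transition state would be central holds: the saddle point is central.

That leaves the energies, and you need their convention in hand: unless something else is named, an energy here is an electronic energy at ωB97X-D/def2-TZVP on geometries from B3LYP-D3(BJ)/def2-SVP in the gas phase, and a barrier is counted from the reactant at its lowest located minimum. For the whole step, the calculation arrives at a -42.1 kcal/mol reaction energy in electronic energy between the separate, relaxed molecules of the two sides at ωB97X-D/def2-TZVP//B3LYP-D3(BJ)/def2-SVP in the gas phase. How high is the climb to the saddle point? It comes out as a 43.4 kcal/mol barrier in electronic energy above the reactant at its lowest located minimum at ωB97X-D/def2-TZVP//B3LYP-D3(BJ)/def2-SVP in the gas phase. The blind forecast of 35.0 kcal/mol for the barrier in electronic energy above the reactant at its lowest located minimum at ωB97X-D/def2-TZVP//B3LYP-D3(BJ)/def2-SVP in the gas phase lies 8.4 kcal/mol under the calculated value.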